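At the reactant end nothing has changed yet, and there are simply two molecules to look at. One is `C[CH:7]=[N+:1]=[N-:9]`: a methyl group on C7, then C7 doubly bonded to N1, which carries the formal positive charge, then the end nitrogen N9 with the formal negative charge. The other is `C[C:6]1=[CH:3]C(=O)OC1=O`, a cyclic anhydride with five atoms in its ring. Its carbon-carbon double bond runs from C6, which bears a methyl group, to C3, which bears a hydrogen. Each of these two carbons is attached to one of the carbonyl groups.

The product is `C[C@H:7]1[N:1]=[N:9][C@H:3]2C(=O)OC(=O)[C@@:6]12C`. Reading the drawings side by side, two bonds form. C7-C6 forms, and N9-C3 forms. C6-C3 drops to a single bond and becomes the shared edge of the two rings in the product. C7-N1 drops to a single bond as well. The new ring holds C7, N1, N9, C3 and C6, and it is fused to the anhydride ring. At the transition state the reacting atoms form a ring of five atoms.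

That leaves the things a drawing cannot tell. How high is the climb? Where on the path does the top lie? How far apart are the ends of the two new bonds at given points on the way, and how much bonding is there between them?

Two conventions come ahead of the numbers. For the energies, energies are given in electronic energy at B3LYP-D3(BJ)/def2-SVP in the gas phase, unless something else is named, and a barrier is counted from the complex of the two partners. For the bonding, the bond orders are of Wiberg's kind, in the IAO basis.

Now I walk along the path from the reactant side. What I look at is the pair of gaps that must close, the carbon-carbon one on the methyl-bearing side of the alkene and the nitrogen-carbon one on the hydrogen-bearing side. In the calculation, 24% into the stretch of the path in which the bonds change, the electronic energy at B3LYP-D3(BJ)/def2-SVP in the gas phase stands at 9.4 kcal/mol above the complex of the two partners; C7-C6 is 2.40 Å long (bond order 0.19), N9-C3 is 2.44 Å long (0.14).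

Next comes the question of the top. As located on the computed path, the transition state lies at 42% of the stretch of the path in which the bonds change. The height there is a barrier in electronic energy above the complex of the two partners at B3LYP-D3(BJ)/def2-SVP in the gas phase that comes to 12.2 kcal/mol. A single-point check on the same geometries returns a barrier in electronic energy above the complex of the two partners at ωB97M-V/def2-TZVP//B3LYP-D3(BJ)/def2-SVP in the gas phase that comes to 13.4 kcal/mol.

Is there any stop on the way, some intermediate with one gap closed and the other open? On this the computed profile is plain: the path has a single stage.

The remaining thing to look at is the same pair of gaps at a point on the product side of the top, with the energy that goes with them. There, 49% into the stretch of the path in which the bonds change, the electronic energy at B3LYP-D3(BJ)/def2-SVP in the gas phase stands at 11.8 kcal/mol above the complex of the two partners; C7-C6 is 2.10 Å long (bond order 0.47), N9-C3 is 2.20 Å long (0.36).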